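Bonds to make in `C=CC[N:1]=[N+:2]=[N-:6].FC(F)(F)OC[C:8]#[CH:4]>>C=CC[n:1]1[n:2][n:6][cH:4][c:8]1COC(F)(F)F`: N1-C8 forms, joining the azide nitrogen that bears the allyl group to the alkyne carbon that bears the methylene group, and N6-C4 forms, joining the terminal azide nitrogen to the alkyne carbon that bears the hydrogen. No bond breaks as drawn; C8-C4, the triple bond of the alkyne, and N1-N2 and N2-N6, the double bonds of the azide, each go over to a ring bond of the product. The azide is allyl azide, a chain of three nitrogens, N1, N2 and N6, drawn with a formal positive charge on N2 and a formal negative charge on N6. The alkyne is terminal, and the methylene group on C8 carries an oxygen, which in turn carries a trifluoromethyl group. New in the product is a five-membered ring of N1, N2, N6, C4 and C8. In that ring N1 bears the allyl group, C8 the methylene group and C4 its hydrogen, N6 bears ring bonds alone, and the two formal charges are gone.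

Of this reaction's class 52 reactions are computed by us and summarised on a card (the numbers of one class's reactions, counted together); each is, as drawn, a 1,3-dipolar cycloaddition of an azide to an alkyne; these reactions all pair an azide with a terminal alkyne; where a reaction has more than one path, the card counts the one that bonds the substituted carbon of the alkyne to the substituted nitrogen of the azide. From one of the card's reactions to the next the group on the azide's nitrogen and the group on the methylene carbon beside a terminal triple bond change; nothing else that is drawn differs among them. Electronic energies throughout, at ωB97M-V/def2-TZVP//B3LYP-D3(BJ)/def2-SVP in the gas phase; barriers are measured from the separated molecules. With 18.0 kcal/mol as their median, eight of ten of the card's barriers fall between 16.4 kcal/mol and 19.3 kcal/mol. As an estimate for a member left out, the median of the others has a mean absolute error of 1.1 kcal/mol; for 88% of the members it lies within two kcal/mol. The estimate for this reaction is 18.0 kcal/mol: the median of the members beside it. The calculation on this reaction itself puts the barrier at 16.0 kcal/mol. Against the card's middle eight tenths this barrier lies under the span's lower end. The estimate missed by 2.0 kcal/mol, too high; that is larger than the card's mean error of 1.1 kcal/mol. At the saddle point, N1-C8 measures 2.20 Å to 2.25 Å in eight of ten of the card's reactions, 2.23 Å by the card's estimate and 2.21 Å in the calculation; N6-C4 measures 2.10 Å to 2.16 Å in eight of ten of the card's reactions, 2.12 Å by the card's estimate and 2.13 Å in the calculation. N1-C8 is the longer of the two forming bonds in the card's estimate and in the calculation alike.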